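Let us read the bonds off the board: `C/[CH:2]=[N+:4]1\CCC(=O)[N-:1]1.C/[CH:3]=[N:6]/C>>C[C@@H:2]1[N:4]2CCC(=O)[N:1]2[N:6](C)[C@@H:3]1C`. C2-C3 forms and N1-N6 forms, and these are the two new bonds. C2-N4 drops to a single bond, and C3-N6 drops to a single bond. The step drawn here, read from left to right, is a 1,3-dipolar cycloaddition of an azomethine imine to an imine. This way round is one of two ways in which these two partners could add; calculation alone does not settle which way such partners take in an experiment.

On the left, N4 carries a formal positive charge and N1 a formal negative one; on the right, both are neutral. C2 and C3 each carry a methyl group, and N6 carries another. N1 and N4 already share a ring, with a carbonyl group next to N1. The saddle point in front of us is the endo one.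

Now, how high is it? In which kind of energy do we quote it, and counted from where? We need one convention to start from. What follows is electronic energy at ωB97M-V/def2-TZVP on geometries from B3LYP-D3(BJ)/def2-SVP in the gas phase, with each barrier counted from the separated molecules, wherever nothing else is named.

The bare electronic energy gives a barrier that comes to 20.0 kcal/mol above the separated molecules, in electronic energy at ωB97M-V/def2-TZVP//B3LYP-D3(BJ)/def2-SVP in the gas phase. Zero-point energy enters next, and we have a barrier that comes to 22.1 kcal/mol above the separated molecules, in electronic energy with zero-point energy at ωB97M-V/def2-TZVP//B3LYP-D3(BJ)/def2-SVP in the gas phase. Enthalpy brings us to a barrier that comes to 21.1 kcal/mol above the separated molecules, in enthalpy at ωB97M-V/def2-TZVP//B3LYP-D3(BJ)/def2-SVP in the gas phase. With free energy we arrive at a barrier that comes to 35.8 kcal/mol above the separated molecules, in free energy (harmonic, 1 atm) at ωB97M-V/def2-TZVP//B3LYP-D3(BJ)/def2-SVP in the gas phase.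

In the treatment after Grimme, each vibration's entropy lies between that of a harmonic oscillator and that of a free rotor, the softer the vibration the closer to the rotor, while zero-point energy and enthalpy stay harmonic. That treatment gives a barrier that comes to 36.1 kcal/mol above the separated molecules, in free energy (low modes after Grimme, 1 atm) at ωB97M-V/def2-TZVP//B3LYP-D3(BJ)/def2-SVP in the gas phase. The standard state remains, and changing it brings us to a barrier that comes to 34.2 kcal/mol above the separated molecules, in free energy (low modes after Grimme, 1 M) at ωB97M-V/def2-TZVP//B3LYP-D3(BJ)/def2-SVP in the gas phase. For harmonic vibrations, the same change leaves us with a barrier that comes to 33.9 kcal/mol above the separated molecules, in free energy (harmonic, 1 M) at ωB97M-V/def2-TZVP//B3LYP-D3(BJ)/def2-SVP in the gas phase.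

So far, every count has started from the separated molecules. What becomes of the number when the zero moves to the complex that the two partners form? In electronic energy we now read a barrier that comes to 28.5 kcal/mol above the complex of the two partners, in electronic energy at ωB97M-V/def2-TZVP//B3LYP-D3(BJ)/def2-SVP in the gas phase. In free energy, the same zero gives a barrier that comes to 31.2 kcal/mol above the complex of the two partners, in free energy (low modes after Grimme, 1 M) at ωB97M-V/def2-TZVP//B3LYP-D3(BJ)/def2-SVP in the gas phase.

Where does the step lead? The step has a reaction energy of -0.4 kcal/mol between the minima at the two ends of the path, in electronic energy at B3LYP-D3(BJ)/def2-SVP in the gas phase. It also has a reaction energy of -4.8 kcal/mol between the minima at the two ends of the path, in electronic energy at ωB97M-V/def2-TZVP//B3LYP-D3(BJ)/def2-SVP in the gas phase.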